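`[O:4]=[C:7](C)[O:5][C@:6]12[C@H](O[C@H]([C@@H:8]2[C@H](CC=C1C)C(C)=C)c1c2ccccc2ccc1)C(=O)OC`

On seeing the structures, the forecaster thought first of the acetate on C6 and of H8 on the neighbouring ring carbon C8. The step as drawn is `[O:4]=[C:7](C)[O:5][C@:6]12[C@H](O[C@H]([C@@H:8]2[C@H](CC=C1C)C(C)=C)c1c2ccccc2ccc1)C(=O)OC>>C([C@H]1O[C@H]([C:8]2[C@@H](C(=C)C)CC=C([C:6]=21)C)c1c2ccccc2ccc1)(OC)=O.[OH:4][C:7](C)=[O:5]`. The reaction is a loss of acetic acid from an acetate.

Reading the drawing, C6 carries the acetate through O5, C7 is the acetate's carbonyl carbon and O4 is its carbonyl oxygen. Two bonds break, C6-O5 and C8-H8, and one forms, O4-H8. In the drawn products C6-C8 turns into a double bond, C7-O4 becomes single and O5-C7 becomes double.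

The forecaster reasoned that O4 would reach across and take H8 from C8 as C6-O5 broke. The forecaster pictured the acetate and H8 on the same face of the ring fusion. It reasoned that little reorganisation would be needed to bring O4 close to H8. The forecaster expected carbon-oxygen cleavage to run ahead of proton transfer, with positive charge building on C6. The forecaster argued that a tertiary allylic C6 would carry that charge well. It reasoned that the ester group and the ring oxygen nearby should pull electron density away and work against that charge. The forecaster thought the conjugated tetrasubstituted alkene in the product would help somewhat. It also thought a double bond at the ring fusion would cost something. The forecaster reasoned that the gas phase would give the separated charges no help. From these points the forecaster inferred one figure for the electronic barrier. For the hydrogen, the forecaster reasoned that the acetate oxygen would be a moderately basic acceptor. It expected H8 to sit between C8 and O4 in the transition state, somewhat nearer C8. The forecaster guessed one length for each of those two bonds.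

Now the calculation, and the height of the climb comes first. The source of both energies and geometries is a neural network potential, OrbMol v2. The potential aims to copy ωB97M-V/def2-TZVPD. A small network trained on related steps at the potential's target DFT level corrected each electronic energy. As for the energies, counting starts at the minimum on the reactant side, in gas-phase electronic energy. The step needs a barrier that comes to 44.2 kcal/mol. The blind guess of 36.0 kcal/mol for the barrier came out 8.2 kcal/mol too low. For the step as a whole, the computation yields a reaction energy of 6.0 kcal/mol from start to end of the path, with the products together as one complex. The barrier rests on one starting conformer.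

Next come the bonds, one at a time. The bond orders are of Wiberg's kind, taken from GFN2-xTB. For the acetate on C6, the optimised reactant has C6-O5 at 1.45 Å in the path's first minimum. The saddle point shows C6-O5 at 2.25 Å at the transition state and a C6-O5 bond order of 0.16. Inside the acetate, the same structure has a C7-O4 bond order of 1.41 and an O5-C7 bond order of 1.51. In the ring, the saddle point carries a C6-C8 bond order of 1.28.

Now the hydrogen itself, H8. On the carbon side, the reactant has C8-H8 of length 1.09 Å at the path's reactant end. The saddle point shows a C8-H8 bond order of 0.53 in the transition state and C8-H8 measuring 1.25 Å at the saddle point. The guess of 1.27 Å for C8-H8 turned out 0.02 Å too long. On the oxygen side, the acetic acid has O4-H8 measuring 0.98 Å in the path's last minimum. The saddle point holds an O4-H8 bond order of 0.27 at the saddle point and O4-H8 measuring 1.43 Å in the transition structure. The forecast of 1.35 Å for O4-H8 turned out 0.08 Å too short. The electronic energies include no zero-point energy, while a hydrogen moves in this step. A hydrogen bond that is not drawn joins the former H8 to an ester oxygen at the end.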